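The first partner, `[H]/[N:3]=[C:6](\N)[C:9]1(N)[CH2:4]O1`, is a three-membered ring of one oxygen and two carbons. One ring carbon, C4, is a methylene group. The other, C9, carries an amino group and is joined to C6. C6 bears a further amino group and a double bond to N3, a nitrogen with one hydrogen. The second partner is the hydrogen molecule, `[H][H]`, whose atoms are Ha and Hb.

What must happen to reach `[CH3:4]O[C:9](N)=[C:6](N)[NH2:3]`? C4-Hb forms and N3-Ha forms. Ha-Hb breaks and C4-C9 breaks, which opens the small ring and leaves C4 as a methyl group on oxygen. C6-N3 drops to a single bond, and C9-C6 rises to a double bond. With labels the whole step is `[H]/[N:3]=[C:6](\N)[C:9]1(N)O[CH2:4]1.[H][H]>>N[C:6]([NH2:3])=[C:9](N)O[CH3:4]`. At the transition state the reacting atoms N3, C6, C9, C4, Hb and Ha form a ring of six atoms.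

What would one expect from the structures alone? The forecaster reasoned that the amino groups should make N3 basic, so that the transfer of Ha to nitrogen would come first. It thought that Hb would reach C4 only afterwards, and that C4-C9 would give way at the very end. The forecaster pictured a transition state that would sit midway along the changes. The forecaster expected no hidden intermediate, since the ring should open as soon as Hb arrives. On the height, the forecaster argued that splitting the hydrogen molecule while a carbon-carbon bond is also cleaved should be costly, and that the opening of the small ring and the nitrogen atoms should bring some relief.

Two conventions are needed now. For the energies, what follows is electronic energy at B3LYP-D3(BJ)/def2-SVP in the gas phase wherever nothing else is named, with each barrier counted from the complex of the two partners. For the bonds, by bond order is meant the Wiberg bond order in the IAO basis, by charge the IAO charge.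

Where do the atoms stand at the start of the stretch in which the bonds change? The things to look at are the distance of the hydrogen molecule from N3 and C4, and the ring bond. In the calculation, 2% into the stretch of the path in which the bonds change, the electronic energy at B3LYP-D3(BJ)/def2-SVP in the gas phase stands at 25.3 kcal/mol above the complex of the two partners; C4-Hb is 2.47 Å long (bond order 0.01), N3-Ha is 2.03 Å long (0.04), Ha-Hb is 0.76 Å long (0.95), C4-C9 is 1.69 Å long (0.83).

The next place to look is the middle of the stretch, with the same four bonds side by side. There, 50% into that stretch the energy stands at 54.6 kcal/mol; C4-Hb is 1.96 Å long (bond order 0.10), N3-Ha is 1.73 Å long (0.13), Ha-Hb is 0.79 Å long (0.82), C4-C9 is 1.93 Å long (0.55).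

Where does the transition state lie? The optimised path answers that the transition state lies at 66% of the stretch of the path in which the bonds change. On its position, the blind forecast that the transition state would be central does not hold: judged by how far the bond changes have come, the transition state is early.

Which bond moves when? For the ring bond and the new bond at C4, along the path C4-C9 changes before C4-Hb. The two bonds to hydrogen come next: along the path C4-Hb and N3-Ha change together. Regarding nitrogen against the ring bond, the blind forecast that N3-Ha would change before C4-C9 along the path does not hold: along the path N3-Ha lags behind C4-C9.

Does the path pause anywhere? The forecast that the path would run in one stage holds: along the path the bonds change in one stage.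

How high is the top? The path's own level yields a barrier of 59.6 kcal/mol in electronic energy above the complex of the two partners at B3LYP-D3(BJ)/def2-SVP in the gas phase. On the same geometries the second level yields a barrier of 69.0 kcal/mol in electronic energy above the complex of the two partners at ωB97M-V/def2-TZVP//B3LYP-D3(BJ)/def2-SVP in the gas phase. As to the height, the blind forecast of 40.0 kcal/mol for the barrier in electronic energy above the complex of the two partners at B3LYP-D3(BJ)/def2-SVP in the gas phase lies 19.6 kcal/mol under the calculated value.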